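Start with what hangs on the reacting atoms in `C/[C:8](O)=[C:5](/C)C[O:1][CH:3]=O>>C[C@:8](O)([CH:3]=O)[C@@:5]1(C)C[O:1]1`: C8 carries a methyl and a hydroxyl group and is double-bonded to C5, C5 carries a methyl and a methylene group, the methylene links to O1, and O1 is the ester oxygen of a formate whose formyl carbon is C3. A class here gathers steps in which the same bonds change; in this step a carbon-carbon bond forms, a carbon-oxygen bond forms, a carbon-oxygen bond breaks and a carbon-carbon double bond becomes a single bond; its fellow members are steps that start from one molecule, from a public data set, recomputed here. The class takes in which changing bonds share an atom and leaves out all else in a structure; in size the members go up to 10 non-hydrogen atoms. The reactant is an enol and a formate ester in one molecule. C3 bears a hydrogen and a carbonyl oxygen besides its bond to O1. C3-O1 breaks and C8-C3 forms, which carries the formyl group from O1 over to C8. C5-O1 forms and C8-C5 drops to a single bond. At the saddle point C8, C5, O1 and C3 make up a ring of four atoms. New in the product is an epoxide, a three-membered ring of C5, O1 and the methylene carbon, with C5 bearing its methyl group and C8 as ring substituent. C8 now bears methyl, hydroxyl and an aldehyde group, and C5 and C8 are both drawn as stereocentres. Counted from the minimum at the reactant end of the path: electronic energies, gas phase, geometries from B3LYP-D3(BJ)/def2-SVP throughout. From M06-2X/def2-TZVP to ωB97M-V/def2-TZVP this step's barrier goes from 67.5 kcal/mol to 63.7 kcal/mol: by -3.8 kcal/mol. The 125 steps of its class computed alike show -2.7 kcal/mol in the median for that change, eight of ten between -3.8 kcal/mol and -1.8 kcal/mol: this step lies at the lower edge of that span. For a next step computed alike expect the barrier at ωB97M-V/def2-TZVP within 1.1 kcal/mol of its barrier at M06-2X/def2-TZVP plus the class's median: it held in eight of ten or more of these steps. This step's own barriers, 67.5 kcal/mol at M06-2X/def2-TZVP and 63.7 kcal/mol at ωB97M-V/def2-TZVP, differ by 3.8 kcal/mol; the sum with the median, 64.8 kcal/mol, is 1.1 kcal/mol off, within the allowance. This step belongs to the 125 steps counted.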